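Seeing `C/[CH:7]=[CH:3]/[CH:8]=[CH:4]/C.FC[CH:5]=[O:1]>>C[C@H:7]1[CH:3]=[CH:8][C@@H:4](C)[O:1][C@@H:5]1CF`, the forecaster thought of the carbonyl group of the aldehyde as the two-atom partner of the conjugated chain.

As drawn, from left to right, this step is a hetero-Diels-Alder reaction of a diene with a heterodienophile. Partner A is `C/[CH:7]=[CH:3]/[CH:8]=[CH:4]/C`, which bears C3, C4, C7 and C8, and partner B is `[O:1]=[CH:5]CF`, which bears O1 and C5.

What can be read off the drawing? C7 and C4 are the two ends of the chain, and each carries a methyl group. C3 and C8 lie between them. C5 is the carbonyl carbon and carries the fluoromethyl group, and O1 is its oxygen. C7-C5 forms and C4-O1 forms, which closes a ring of six atoms. C3-C8 rises to a double bond, while C7-C3, C8-C4 and C5-O1 each drop to a single bond.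

What should the two new bonds look like at the saddle point? The forecaster reasoned that the fluoromethyl group would make C5 the more electrophilic end of the carbonyl group. It reasoned that C7-C5 should lead and that C4-O1 should stay clearly longer. The forecaster expected the substituents at C7 and C5 to stretch that forming bond slightly.

How high should the barrier be? The forecaster reasoned that two molecules becoming one would add an entropic penalty to the electronic barrier. It expected the sort of barrier that an uncatalysed gas-phase pairing of a simple aldehyde with a hydrocarbon diene should carry.

Where on the path should the saddle point lie? The forecaster pictured a ring already taking shape around double bonds that would stay mostly intact. It concluded that the transition state would sit at an intermediate point of the path.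

Now the lengths. The optimised saddle point has C7-C5 at 2.09 Å at the transition state. The forecast of 2.10 Å for C7-C5 came out 0.01 Å too long, which counts as a hit.

The carbon-oxygen contact comes next, and the same structure has C4-O1 at 2.03 Å. The forecast of 2.35 Å for C4-O1 came out 0.32 Å too long. The closed ring then carries C7-C5 at 1.54 Å at the product end of the path and C4-O1 at 1.42 Å.

Bond orders settle the next question, and the charges are IAO charges and the bond orders are of Wiberg's kind, in the IAO basis, at B3LYP-D3(BJ)/def2-SVP. The bond order of C7-C5 at the transition state, 0.45, is larger than that of C4-O1, 0.34. C7-C5 stands at 46% of its change in bond order at the transition state, and C4-O1 stands at 36% of its change in bond order. The two forming bonds have made 41% of their change in bond order on average. In partner A the chain shows a C3-C8 bond order of 1.44, a C7-C3 bond order of 1.39 and a C8-C4 bond order of 1.42. In partner B the carbonyl group shows a C5-O1 bond order of 1.43. The calculation also gives a synchronicity of 0.88 at the transition state. The blind forecast that the transition state would be central holds: the saddle point is central. The path runs in one stage.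

Where does the charge sit? Along the path the carbonyl carbon runs from C5 with a charge of 0.26 e at the reactant end of the path to C5 with a charge of 0.13 e at the transition state. Its oxygen runs from O1 with a charge of -0.38 e at the reactant end of the path to O1 with a charge of -0.46 e at the transition state. On the chain, the end that meets the oxygen runs from C4 with a charge of -0.12 e at the reactant end of the path to C4 with a charge of 0.04 e at the transition state. The end that meets the carbonyl carbon runs from C7 with a charge of -0.11 e at the reactant end of the path to C7 with a charge of -0.13 e at the transition state.

What does the step cost? Unless the sentence names something else, read every energy as free energy (harmonic, 1 atm) at ωB97M-V/def2-TZVP on geometries from B3LYP-D3(BJ)/def2-SVP in the gas phase and every barrier as measured from the separated molecules. The path computed for this step runs through the exo saddle point, though the endo one is lower in energy. Seen from both sides of the reaction, the step has a -8.3 kcal/mol reaction energy between the separate, relaxed molecules of the two sides, in free energy (harmonic, 1 atm) at ωB97M-V/def2-TZVP//B3LYP-D3(BJ)/def2-SVP in the gas phase.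

The climb can be taken apart into its shares. The 26.7 kcal/mol of electronic energy to distort partner A, the 15.3 kcal/mol of electronic energy to distort partner B and the electronic interaction energy of -25.4 kcal/mol between them add up to the barrier of 16.6 kcal/mol in electronic energy above the separated molecules at B3LYP-D3(BJ)/def2-SVP in the gas phase. The electronic distortion energy of partner B at B3LYP-D3(BJ)/def2-SVP in the gas phase, 15.3 kcal/mol, is smaller than that of partner A, 26.7 kcal/mol.

What does a surrounding medium do? Going from the gas phase to the SMD (solvation model based on density) continuum model of toluene at B3LYP-D3(BJ)/def2-SVP, in electronic energy, raises the barrier, counted from the separated molecules, by 1.6 kcal/mol. Going from the gas phase to the SMD (solvation model based on density) continuum model of acetonitrile at B3LYP-D3(BJ)/def2-SVP, in electronic energy, raises the barrier, counted from the separated molecules, by 1.9 kcal/mol.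

The free-energy climb remains. Level after level on the same structures (the saddle point and the minima on both sides, from B3LYP-D3(BJ)/def2-SVP), the barrier in free energy (harmonic, 1 atm) above the separated molecules in the gas phase reads 32.0 kcal/mol at B3LYP-D3(BJ)/def2-SVP, 34.6 kcal/mol at M06-2X/6-31G(d), 34.5 kcal/mol at PBE0-D3(BJ)/def2-TZVP, 36.2 kcal/mol at ωB97X-D/def2-SVP and 38.7 kcal/mol at ωB97M-V/def2-TZVP. The blind forecast of 33.0 kcal/mol for the barrier in free energy (harmonic, 1 atm) above the separated molecules at ωB97M-V/def2-TZVP//B3LYP-D3(BJ)/def2-SVP in the gas phase came out 5.7 kcal/mol too low.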